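The bonds that have to be made and broken between the labelled atoms are read from the reaction as drawn: `C/[C:6](C1CC1)=[S+:4]\[O-:3].CC(=O)[C:7]#[CH:2]>>CC(=O)[C:7]1=[CH:2][O:3][S:4][C@:6]1(C)C1CC1`. As drawn, from left to right, this step is a 1,3-dipolar cycloaddition of a sulfine (a thiocarbonyl oxide) to an alkyne. Two bonds form, C6-C7 and O3-C2, and no bond breaks outright as drawn. C6-S4 drops to a single bond. C7-C2 is a triple bond in the alkyne and a double bond in the product. S4 and O3 are joined by a single line on both sides of the arrow. In the sulfine, S4 carries a formal plus charge and O3 a formal minus charge, and O3 is the terminal atom of the chain C6, S4, O3. C6, at the other end of that chain, bears a methyl group and a cyclopropyl group. The alkyne is unsymmetrical: C7 bears an acetyl group and C2, its terminal carbon, bears one hydrogen. The reaction as drawn pairs the ends of the sulfine chain with the alkyne carbons in one way, C6 with the acetyl-bearing C7 and O3 with the hydrogen-bearing C2. The reacting atoms C6, S4, O3, C2 and C7 form a ring of five atoms at the saddle point. The product is a neutral five-membered ring containing one sulfur and one oxygen, joined to each other. In it, C6 is a stereocentre bearing S4, C7, the methyl group and the cyclopropyl group, C7 bears the acetyl group, and C2 bears O3 and its hydrogen. On geometries from B3LYP-D3(BJ)/def2-SVP throughout: electronic energies in the gas phase, with barriers from the separated molecules. +0.8 kcal/mol: by so much this step's barrier moves from M06-2X/def2-TZVP, 16.1 kcal/mol, to ωB97M-V/def2-TZVP, 16.9 kcal/mol. Eight of ten of the 511 steps of its class computed alike show a move between -1.1 kcal/mol and +0.2 kcal/mol, with a median of -0.5 kcal/mol: this step lies over the upper end of that span. Between M06-2X/def2-TZVP and ωB97M-V/def2-TZVP the class's median move is small, -0.5 kcal/mol: on a next step of this class computed alike it is the allowance that counts: 0.7 kcal/mol around the barrier at M06-2X/def2-TZVP with the median added, as in eight of ten or more of these steps. For this step the sum did not come within the allowance: 15.6 kcal/mol, 1.3 kcal/mol from its barrier at ωB97M-V/def2-TZVP.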